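Here is the step as drawn: `C(NC(=O)Nc1c(OCCCn2cnc([c:5]2[Cl:9])-c2ccccc2)cccc1C)C(C)(C)C.C[NH:8]C>>n1cn([c:5]([NH+:8](C)C)c1-c1ccccc1)CCCOc1c(NC(=O)NCC(C)(C)C)c(C)ccc1.[Cl-:9]`. The forecaster thought this step would be hard. The change drawn is an attack by a neutral amine on a chlorine-bearing heteroaryl carbon.

I read the drawing before going on. Chlorine sits on C5, a carbon of the ring. One neighbour of C5 is the ring nitrogen that carries the tether. The other neighbour is the ring carbon that carries the phenyl group. N8 bears two methyl groups and one hydrogen. Both reactants are neutral as drawn. The products are a ring-bound ammonium and a chloride ion. C5-N8 forms and C5-Cl9 breaks.

Now the reasoning from the structures alone. The forecaster reasoned that the imidazole ring was electron-rich. It argued that no strongly withdrawing group was there to stabilise added charge at C5. It thought the ring nitrogen next to C5 donated its lone pair into the ring. It judged the activation from the imine-type nitrogen to be slight. It expected the phenyl group to offer only limited delocalisation. The forecaster reasoned that two neutral partners had to separate charge here. It thought only electrostatic attraction in the developing ion pair would pay for this. The forecaster concluded that the saddle point should be late and product-like. It expected C5-Cl9 to be greatly stretched there. It expected C5-N8 to be largely formed but longer than a finished bond to a positively charged nitrogen.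

I commit to nothing beyond that and turn to the calculation.

The neural network potential OrbMol v2 gave both geometries and energies. Energies are gas-phase electronic energy, counted from the complex of the two partners, unless said otherwise. For the overall balance of the step I write down a reaction energy of -17.5 kcal/mol, between the two end minima, with the products together as an ion pair. Next I ask how high the saddle point stands, and the computation yields a 39.1 kcal/mol barrier. The blind guess of 48.0 kcal/mol for the barrier lies 8.9 kcal/mol over the calculated value. The barrier belongs to a single starting conformer.

Now the geometry of the saddle point. GFN2-xTB provided both the charges and the Wiberg bond orders.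

I take the forming bond. The computed structure has a C5-N8 bond order of 0.53 at the saddle point. In the product I find C5-N8 measuring 1.45 Å at the product end. The saddle point itself has C5-N8 measuring 1.76 Å at the saddle. The forecast of 1.72 Å for C5-N8 is 0.04 Å shorter than the calculated value.

I move to the breaking bond. The same structure carries a C5-Cl9 bond order of 0.74. In the reactant I read C5-Cl9 measuring 1.71 Å at the reactant end of the path. At the transition state I read C5-Cl9 measuring 1.95 Å at the transition state. The forecast of 2.45 Å for C5-Cl9 is 0.50 Å longer than the calculated value. The potential imitates ωB97M-V/def2-TZVPD. To match DFT on similar steps, the energy of the saddle point was lowered by three tenths of a kcal/mol.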